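Which of the two carbon-sulfur bonds in this ring gives way first, or do they go in step?

The step as drawn: `C[C:9]1=[CH:4][CH:2]=[C:5](C)[CH2:7][S:3](=O)(=O)[CH2:10]1>>C[C:9](/[CH:4]=[CH:2]\[C:5](C)=[CH2:7])=[CH2:10].O=[S:3]=O`

As drawn, from left to right, this step is a cheletropic loss of sulfur dioxide from a 2,7-dihydrothiepine 1,1-dioxide to a hexa-1,3,5-triene whose middle double bond is cis along the chain.

Start with the drawing. The ring as drawn has seven atoms, one of them sulfur, and the sulfur carries two oxygens. Two bonds break, C7-S3 and C10-S3, and both belong to S3. C7 and C10 are methylene carbons. C7 is bonded to C5 and C10 to C9, and each of those two carbons bears a methyl group. So the drawing marks neither bond out from the other. The optimised starting ring has a C7-S3 distance of 1.84 Å at the reactant end of the path and a C10-S3 distance of 1.84 Å.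

The carbon frame has to reorganise as well. C7-C5 rises to a double bond, as do C2-C4 and C9-C10, while C5-C2 and C4-C9 drop to a single bond. What is open now: does the pair of breaking bonds stay matched on the way to sulfur dioxide, and how does the carbon frame keep pace?

Next stop, the transition state. C7-S3 at the transition state, 2.12 Å, is shorter than C10-S3, 2.55 Å.

By bond order is meant the Wiberg bond order in the IAO basis, by charge the IAO charge, at B3LYP-D3(BJ)/def2-SVP. How far has each carbon-sulfur bond come? The bond order of C7-S3 at the transition state, 0.43, is larger than that of C10-S3, 0.19. In terms of progress, C7-S3 stands at 44% of its change in bond order at the transition state, and C10-S3 stands at 75% of its change in bond order. Along the path C7-S3 lags behind C10-S3.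

What are the ring carbons doing meanwhile? The two end bonds of the new chain show a bond order of 1.56 for C9-C10 at the transition state and a bond order of 1.34 for C7-C5. The three inner bonds show a bond order of 1.52 for C2-C4, a bond order of 1.33 for C5-C2 and a bond order of 1.27 for C4-C9.

Which way does charge move as the sulfur comes away? The starting ring has S3 with a charge of 1.91 e at the reactant end of the path and C10 with a charge of -0.44 e. The saddle point has S3 with a charge of 1.48 e at the transition state and C10 with a charge of -0.30 e.

Where does all this put the saddle point between the ring and the products? On average the two breaking bonds stand at 60% of their change in bond order at the transition state, and this is a central transition state.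

Is there a stop along the way, some structure with one bond gone and the other still intact? The path runs in one stage.

That leaves the cost, so on to energies. Read every energy as electronic energy at ωB97M-V/def2-TZVP on geometries from B3LYP-D3(BJ)/def2-SVP in the gas phase unless the sentence names something else, and every barrier as measured from the minimum at the reactant end of the path. The calculation puts the step at a barrier of 38.9 kcal/mol at ωB97M-V/def2-TZVP//B3LYP-D3(BJ)/def2-SVP in the gas phase, in electronic energy, above the minimum at the reactant end of the path. The path finishes with a 23.2 kcal/mol reaction energy at ωB97M-V/def2-TZVP//B3LYP-D3(BJ)/def2-SVP in the gas phase, in electronic energy, between the minima at the two ends of the path.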